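Question: follow the shift of the formyl hydrogen from carbon to oxygen in `[H]/N=C(/C)O[CH:5]=[O:3]` along its path, and say where the transition state lies and what the barrier is.

Two bonds carry the change as drawn. O3-H5 forms, and C5-H5 breaks. The labelled reaction is `[H]/N=C(/C)O[CH:5]=[O:3]>>[H]/N=C(/C)[O+]=[C-:5][OH:3]`. In the reactant `[H]/N=C(/C)O[CH:5]=[O:3]` the carbon C5 bears the hydrogen H5, is doubly bonded to O3, and is singly bonded to the bridging oxygen that links it to the imine carbon. That imine carbon also bears a methyl group and the nitrogen with its own hydrogen. In the product `[H]/N=C(/C)[O+]=[C-:5][OH:3]` the former H5 sits on O3. C5 now has only two neighbours, is singly bonded to O3 and is drawn with a formal negative charge, and the bridging oxygen is drawn with a formal positive charge and a double bond to C5. The imine part of the molecule is drawn the same on both sides.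

H5 moves between two atoms that are themselves bonded to each other, so the reacting atoms C5, O3 and H5 close a ring of three atoms at the transition state.

Three things are open. Where along the path does the transition state lie? What are the lengths and bond orders of the two bonds to H5 at that place? How high is the barrier, and where are the atoms near the product end?

Two conventions are needed to go on. On the bonds, by bond order is meant the Wiberg bond order in the IAO basis. On the energies, energies are given in electronic energy at B3LYP-D3(BJ)/def2-SVP in the gas phase, unless something else is named, and a barrier is counted from the minimum at the reactant end of the path.

As to the course of the path, the path runs in one stage. The place to look at next is the top of the profile, where H5 lies between C5 and O3 and both of its distances matter. The calculation gives that at 32% of the stretch of the path in which the bonds change the electronic energy at B3LYP-D3(BJ)/def2-SVP in the gas phase is 81.4 kcal/mol above the minimum at the reactant end of the path, with O3-H5 at 1.22 Å (bond order 0.32), C5-H5 at 1.25 Å (0.53). This is the saddle point itself: the transition state comes at 32% of the stretch of the path in which the bonds change, and judged by how far the bond changes have come, the transition state is early.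

How far along does each bond to H5 reach its midpoint? For the bond to oxygen, O3-H5 is half changed at 44% of the stretch of the path in which the bonds change. For the bond to carbon, C5-H5 is half changed at 38% of that stretch.

Now the height. For the shift of H5 the calculation gives a barrier of 81.4 kcal/mol in electronic energy above the minimum at the reactant end of the path at B3LYP-D3(BJ)/def2-SVP in the gas phase. On the same geometries, the second level gives a barrier of 78.6 kcal/mol in electronic energy above the minimum at the reactant end of the path at ωB97M-V/def2-TZVP//B3LYP-D3(BJ)/def2-SVP in the gas phase.

What remains is the product end of the stretch, where the question is how H5 is placed toward O3 and toward C5, and what the energy is there. The calculation gives that at 98% of the stretch of the path in which the bonds change the electronic energy at B3LYP-D3(BJ)/def2-SVP in the gas phase is 54.4 kcal/mol above the minimum at the reactant end of the path, with O3-H5 at 0.98 Å (bond order 0.77), C5-H5 at 1.63 Å (0.05).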